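As drawn, `Fc1ccc([C@H:7]([O:2][CH:3]=[CH2:1])[CH:6]=[CH2:8])cc1` carries three groups on the saturated carbon C7: the para-fluorophenyl ring, the vinyl group made of C6 and C8, and the ether oxygen O2, which in turn bears the vinyl group made of C3 and C1. The fluorine sits at the remote end of the ring, away from every reacting atom. In the product `Fc1ccc(/[CH:7]=[CH:6]/[CH2:8][CH2:1][CH:3]=[O:2])cc1` the oxygen belongs to an aldehyde, and C7 is part of a trans alkene attached directly to the ring. To get from one structure to the other, C1-C8 forms and O2-C7 breaks. Within the same step C3-O2 rises to a double bond and C7-C6 rises to a double bond, while C1-C3 drops to a single bond and C6-C8 drops to a single bond. At the transition state the reacting atoms form a ring of six atoms in a chair shape.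

From these structures the forecaster reasoned that the trade of an enol ether for a carbonyl group should release energy. It reasoned further that the new alkene would be conjugated with the ring, so the product should gain beyond what the unsubstituted parent system gains. The fluorine was expected to change almost nothing. For the barrier, the forecaster argued that C7 would take on positive, radical-like character as its bond to oxygen gives way, and that the ring could spread this character out. The forecaster concluded that the barrier should therefore lie below that of the bare parent ether, and it thought that the chair would bring no added cost.

A convention is needed at this point: what follows is electronic energy at ωB97M-V/def2-TZVP on geometries from B3LYP-D3(BJ)/def2-SVP in the gas phase wherever nothing else is named, with each barrier counted from the reactant at its lowest located minimum. Under it, the calculation gives a barrier in electronic energy above the reactant at its lowest located minimum at ωB97M-V/def2-TZVP//B3LYP-D3(BJ)/def2-SVP in the gas phase that comes to 30.7 kcal/mol. On the height of the saddle point, the blind forecast of 25.0 kcal/mol for the barrier in electronic energy above the reactant at its lowest located minimum at ωB97M-V/def2-TZVP//B3LYP-D3(BJ)/def2-SVP in the gas phase lies 5.7 kcal/mol under the calculated value. For the overall balance the computed result is a reaction energy in electronic energy between the separate, relaxed molecules of the two sides at ωB97M-V/def2-TZVP//B3LYP-D3(BJ)/def2-SVP in the gas phase that comes to -19.4 kcal/mol. The blind forecast of -22.0 kcal/mol for the reaction energy in electronic energy between the separate, relaxed molecules of the two sides at ωB97M-V/def2-TZVP//B3LYP-D3(BJ)/def2-SVP in the gas phase lies 2.6 kcal/mol under the calculated value.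

The same saddle point admits a second starting point, and the count from there is a barrier in electronic energy above the minimum at the reactant end of the path at ωB97M-V/def2-TZVP//B3LYP-D3(BJ)/def2-SVP in the gas phase that comes to 29.1 kcal/mol. The level of theory is a further variable: keeping the structures of the saddle point and of the minima on both sides as B3LYP-D3(BJ)/def2-SVP gave them, the barrier in electronic energy above the reactant at its lowest located minimum in the gas phase is 24.5 kcal/mol at B3LYP-D3(BJ)/def2-SVP, 31.7 kcal/mol at M06-2X/def2-TZVP, 25.8 kcal/mol at PBE0-D3(BJ)/def2-TZVP, 29.9 kcal/mol at ωB97X-D/6-311+G(d,p) and 30.7 kcal/mol at ωB97M-V/def2-TZVP. Two of the shifts mark the span among the added levels: set against B3LYP-D3(BJ)/def2-SVP, PBE0-D3(BJ)/def2-TZVP//B3LYP-D3(BJ)/def2-SVP raises the barrier, counted from the reactant at its lowest located minimum, by 1.3 kcal/mol, both in electronic energy in the gas phase, whereas set against B3LYP-D3(BJ)/def2-SVP, M06-2X/def2-TZVP//B3LYP-D3(BJ)/def2-SVP raises the barrier, counted from the reactant at its lowest located minimum, by 7.1 kcal/mol, both in electronic energy in the gas phase. The medium comes last. For acetonitrile, going from the gas phase to the SMD (solvation model based on density) continuum model of acetonitrile at B3LYP-D3(BJ)/def2-SVP, in electronic energy, lowers the barrier, counted from the reactant at its lowest located minimum, by 1.9 kcal/mol. With toluene as the continuum, going from the gas phase to the SMD (solvation model based on density) continuum model of toluene at B3LYP-D3(BJ)/def2-SVP, in electronic energy, lowers the barrier, counted from the reactant at its lowest located minimum, by 1.5 kcal/mol.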